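How far along its path does the saddle point of this step lie, how does that go with the reaction energy, and where does the step stand among the steps of its class?

The groups can be read off the reaction as drawn, `CC(=O)O[C@H:9]1[C:4](=O)[C:5](C)=[C:1]1C>>CC(=O)O/[CH:9]=[C:1](\C)[C:5](C)=[C:4]=O`. C9 carries an acetoxy group, bonded through its ester oxygen, and one hydrogen; it is the one ring carbon with a hydrogen on it, and the one stereocentre of the reactant. C4 is the carbonyl carbon: it bears the ketone oxygen and has C5 and C9 as its ring neighbours. C5 and C1 are the two alkene carbons of the ring, and each bears one methyl group. The ring of the reactant has four members, all carbon, joined in the order C9, C4, C5, C1 and back to C9. As drawn, from left to right, this step is an electrocyclic ring opening of a cyclobutenone to a vinylketene.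

The answer starts from the bonds. One ring bond is lost: C4-C9 breaks, and the ring opens. This bond joins the carbonyl carbon to the carbon that bears the acetoxy group. At one of its ends stand the ketone oxygen and the methyl-bearing C5; at the other stand the acetoxy group, the hydrogen and the methyl-bearing C1. No bond forms between atoms that were apart in the reactant. Three further bonds change order. C4-C5 rises to a double bond. C1-C9 rises to a double bond. C5-C1 drops to a single bond.

The product can now be read along its chain. C9 is an alkene carbon that still bears the acetoxy group and its hydrogen, and it is doubly bonded to C1. C1 still bears its methyl group and is singly bonded to C5. C5 still bears its methyl group and is doubly bonded to C4, and C4 is doubly bonded to its oxygen, which makes it the middle carbon of the ketene. No substituent moves from one carbon to another, and the acetyl part of the acetoxy group keeps all of its bonds. Reactant and product are isomers.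

A bond's progress is the share made of its change in Wiberg bond order from end to end of the path; the energies, electronic, in the gas phase, at B3LYP-D3(BJ)/def2-SVP, count from the minimum at the reactant end of the path. The barrier comes to 24.4 kcal/mol, the reaction energy to +3.7 kcal/mol. The saddle point has C4-C9 at 2.12 Å (bond order 0.39). The 632 steps of its class, computed alike, have a median of 59% for how far the breaking bond has come at the saddle point, and eight of ten lie between 56% and 63%; here it is 59%: this step lies inside that span. Of these steps the half with a reaction energy of -1.5 kcal/mol or under has its saddle points at a median of 58%, the other half at 60%: in this class the bonds have come less far at the saddle points of the steps with the lower reaction energies; this step is of the half with the higher reaction energies. Three classes computed alike, in the order of their median reaction energies, each with that median and with the median of how far the bonds have come at its saddle points: a 1,3-dipolar cycloaddition of an azomethine ylide to an alkyne, 123 steps: -67.2 kcal/mol, 21%; a 1,3-dipolar cycloaddition of a sulfine (a thiocarbonyl oxide) to an alkene, 299 steps: -30.6 kcal/mol, 37%; this step's class, 632 steps: -1.5 kcal/mol, 59%. In this step's class the bonds have come within 4 points of the class's median in eight of ten or more of the steps: so much to allow for on a next step of the class; less far the lower that next step's reaction energy. At the more reliable ωB97M-V/def2-TZVP the median reaction energy for the 1,3-dipolar cycloaddition of a sulfine to an alkene would be about -27 kcal/mol in place of -30.6 kcal/mol.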